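`CC[C:4]([CH:8]=[CH2:5])=[CH2:2].CC/[CH:7]=[N:1]/C`

Start with a ring of six atoms, the reacting atoms at the saddle point of this step: N1, C2, C4, C8, C5 and C7. Where do these atoms come from? The reaction as drawn is `CC[C:4]([CH:8]=[CH2:5])=[CH2:2].CC/[CH:7]=[N:1]/C>>CC[C:4]1=[CH:8][CH2:5][C@H:7](CC)[N:1](C)[CH2:2]1`. As drawn, from left to right, this step is a hetero-Diels-Alder reaction of a diene with a heterodienophile.

Read the left side first. One molecule carries a chain of four carbons, C2, C4, C8 and C5, with double bonds drawn at C4-C2 and C5-C8 and an ethyl group on C4. The other molecule has a carbon-nitrogen double bond, C7-N1, with an ethyl group on C7 and a methyl group on N1. Now read the right side. C5-C7 forms and C2-N1 forms. C4-C2 drops to a single bond, C5-C8 drops to a single bond and C7-N1 drops to a single bond, while C8-C4 rises to a double bond. The drawn product is a ring of six atoms. The transition state is endo, with ethyl as the reference group.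

The saddle point and the minima on both sides were optimised at B3LYP-D3(BJ)/def2-SVP in gas phase. Every other level in this case is a single point on those structures. So you have two open questions. How high is the barrier? And how far does that number differ from level to level?

Energies are given in electronic energy at B3LYP-D3(BJ)/def2-SVP in the gas phase and a barrier is counted from the separated molecules, unless something else is named. Your reference for this step is a barrier of 22.0 kcal/mol above the separated molecules, in electronic energy at B3LYP-D3(BJ)/def2-SVP in the gas phase. Beside it stands a -32.8 kcal/mol reaction energy between the separate, relaxed molecules of the two sides, in electronic energy at B3LYP-D3(BJ)/def2-SVP in the gas phase.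

What happens with another basis set, as in B3LYP-D3(BJ)/def2-TZVP? The same structures now give a barrier of 25.7 kcal/mol above the separated molecules, in electronic energy at B3LYP-D3(BJ)/def2-TZVP//B3LYP-D3(BJ)/def2-SVP in the gas phase. With it comes a -24.5 kcal/mol reaction energy between the separate, relaxed molecules of the two sides, in electronic energy at B3LYP-D3(BJ)/def2-TZVP//B3LYP-D3(BJ)/def2-SVP in the gas phase. With B3LYP-D3(BJ)/def2-SVP as the reference, B3LYP-D3(BJ)/def2-TZVP//B3LYP-D3(BJ)/def2-SVP gives a barrier, counted from the separated molecules, that is 3.7 kcal/mol higher, in electronic energy in the gas phase.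

Now you change the name of the method. What does PBE0-D3(BJ)/def2-SVP give you? The step has a barrier of 20.3 kcal/mol above the separated molecules, in electronic energy at PBE0-D3(BJ)/def2-SVP//B3LYP-D3(BJ)/def2-SVP in the gas phase. Its companion is a -42.4 kcal/mol reaction energy between the separate, relaxed molecules of the two sides, in electronic energy at PBE0-D3(BJ)/def2-SVP//B3LYP-D3(BJ)/def2-SVP in the gas phase. With B3LYP-D3(BJ)/def2-SVP as the reference, PBE0-D3(BJ)/def2-SVP//B3LYP-D3(BJ)/def2-SVP gives a barrier, counted from the separated molecules, that is 1.7 kcal/mol lower, in electronic energy in the gas phase.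

And PBE0-D3(BJ)/def2-TZVP? On the same saddle point you find a barrier of 22.9 kcal/mol above the separated molecules, in electronic energy at PBE0-D3(BJ)/def2-TZVP//B3LYP-D3(BJ)/def2-SVP in the gas phase. For the two sides you find a -35.4 kcal/mol reaction energy between the separate, relaxed molecules of the two sides, in electronic energy at PBE0-D3(BJ)/def2-TZVP//B3LYP-D3(BJ)/def2-SVP in the gas phase. With B3LYP-D3(BJ)/def2-SVP as the reference, PBE0-D3(BJ)/def2-TZVP//B3LYP-D3(BJ)/def2-SVP moves the barrier, counted from the separated molecules, by no more than 0.9 kcal/mol, in electronic energy in the gas phase: the two values count as about the same.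

One method remains, with two basis sets. Take ωB97X-D/6-311+G(d,p) to begin with. The calculation arrives at a barrier of 27.7 kcal/mol above the separated molecules, in electronic energy at ωB97X-D/6-311+G(d,p)//B3LYP-D3(BJ)/def2-SVP in the gas phase. Next to that number you place a -34.3 kcal/mol reaction energy between the separate, relaxed molecules of the two sides, in electronic energy at ωB97X-D/6-311+G(d,p)//B3LYP-D3(BJ)/def2-SVP in the gas phase. With B3LYP-D3(BJ)/def2-SVP as the reference, ωB97X-D/6-311+G(d,p)//B3LYP-D3(BJ)/def2-SVP gives a barrier, counted from the separated molecules, that is 5.7 kcal/mol higher, in electronic energy in the gas phase.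

Last comes the second basis set of this method. The ring of six reacting atoms is still the same structure, and it now carries a barrier of 29.2 kcal/mol above the separated molecules, in electronic energy at ωB97X-D/def2-TZVP//B3LYP-D3(BJ)/def2-SVP in the gas phase. The two sides of the reaction come with a -32.6 kcal/mol reaction energy between the separate, relaxed molecules of the two sides, in electronic energy at ωB97X-D/def2-TZVP//B3LYP-D3(BJ)/def2-SVP in the gas phase. With B3LYP-D3(BJ)/def2-SVP as the reference, ωB97X-D/def2-TZVP//B3LYP-D3(BJ)/def2-SVP gives a barrier, counted from the separated molecules, that is 7.2 kcal/mol higher, in electronic energy in the gas phase.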